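What stands on and next to the reacting atoms? In the reactant `Clc1ccccc1/[CH:3]=[CH:1]/[CH2:4][O:7][C:2]#[N:9]` the alkene carbon C3 carries the ring with the chlorine next to its point of attachment, C1 is the other alkene carbon, and the methylene C4 is bound to O7 of a cyanate group, whose carbon C2 is triply bonded to N9. In the product `Clc1ccccc1[C@H:3]([N:9]=[C:2]=[O:7])[CH:1]=[CH2:4]` the nitrogen sits on C3 and C4 has become the end of a vinyl group.

Which bonds must change? N9-C3 forms and O7-C4 breaks. C1-C3 drops to a single bond and C4-C1 rises to a double bond. Within the cyanate group, C2-O7 rises to a double bond while N9-C2 drops to a double bond. The reacting atoms form a ring of six atoms at the transition state.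

How high should the barrier be, judged from the structures alone? The forecaster reasoned that the cyanate group is much less stable than the isocyanate group it turns into, and that the saddle point would already share in this gain. It thought that the aryl ring on C3 would help by letting C3 take up some positive character. The forecaster expected the chlorine to count for almost nothing. Against this, it reasoned that the alkene would give up its conjugation with the ring, so that barrier and reaction energy should both come out somewhat raised.

What about the reaction energy? The forecaster expected a large release from the change of the functional group. It judged the swap of a carbon-oxygen for a carbon-nitrogen single bond to be about neutral, and it expected the lost conjugation to take a little away.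

Which convention do the energies follow? It is this: unless something else is named, an energy here is an electronic energy at ωB97M-V/def2-TZVP on geometries from B3LYP-D3(BJ)/def2-SVP in the gas phase, and a barrier is counted from the reactant at its lowest located minimum. For this saddle point the calculation finds a barrier in electronic energy above the reactant at its lowest located minimum at ωB97M-V/def2-TZVP//B3LYP-D3(BJ)/def2-SVP in the gas phase that comes to 18.3 kcal/mol. The blind forecast of 21.0 kcal/mol for the barrier in electronic energy above the reactant at its lowest located minimum at ωB97M-V/def2-TZVP//B3LYP-D3(BJ)/def2-SVP in the gas phase was 2.7 kcal/mol too high.

The product side comes next, with a -24.2 kcal/mol reaction energy in electronic energy between the separate, relaxed molecules of the two sides at ωB97M-V/def2-TZVP//B3LYP-D3(BJ)/def2-SVP in the gas phase. On that count, the blind forecast of -24.0 kcal/mol for the reaction energy in electronic energy between the separate, relaxed molecules of the two sides at ωB97M-V/def2-TZVP//B3LYP-D3(BJ)/def2-SVP in the gas phase was 0.2 kcal/mol too high, which counts as a hit.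

What do other levels make of the same geometries? On the geometries optimised at B3LYP-D3(BJ)/def2-SVP, the saddle point's and those of the minima on both sides, the barrier in electronic energy above the reactant at its lowest located minimum in the gas phase comes to 13.2 kcal/mol at B3LYP-D3(BJ)/def2-SVP, 20.9 kcal/mol at M06-2X/6-311+G(d,p), 23.0 kcal/mol at M06-2X/6-31G(d), 21.1 kcal/mol at M06-2X/def2-TZVP and 18.3 kcal/mol at ωB97M-V/def2-TZVP. Against the geometry's own level, in electronic energy in the gas phase, the change from B3LYP-D3(BJ)/def2-SVP to M06-2X/6-31G(d)//B3LYP-D3(BJ)/def2-SVP raises the barrier, counted from the reactant at its lowest located minimum, by 9.8 kcal/mol. With another basis set, in electronic energy in the gas phase, the change from B3LYP-D3(BJ)/def2-SVP to M06-2X/6-311+G(d,p)//B3LYP-D3(BJ)/def2-SVP raises the barrier, counted from the reactant at its lowest located minimum, by 7.7 kcal/mol. Likewise, in electronic energy in the gas phase, the change from B3LYP-D3(BJ)/def2-SVP to M06-2X/def2-TZVP//B3LYP-D3(BJ)/def2-SVP raises the barrier, counted from the reactant at its lowest located minimum, by 7.9 kcal/mol.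

What does a surrounding medium do? Going from the gas phase to a conductor-like polarizable continuum model of toluene at B3LYP-D3(BJ)/def2-SVP, in electronic energy, lowers the barrier, counted from the reactant at its lowest located minimum, by 1.1 kcal/mol, and going from the gas phase to the SMD (solvation model based on density) continuum model of toluene at B3LYP-D3(BJ)/def2-SVP, in electronic energy, moves the barrier, counted from the reactant at its lowest located minimum, by 0.9 kcal/mol, which counts as about the same. For acetonitrile, going from the gas phase to a conductor-like polarizable continuum model of acetonitrile at B3LYP-D3(BJ)/def2-SVP, in electronic energy, lowers the barrier, counted from the reactant at its lowest located minimum, by 2.2 kcal/mol, and going from the gas phase to the SMD (solvation model based on density) continuum model of acetonitrile at B3LYP-D3(BJ)/def2-SVP, in electronic energy, lowers the barrier, counted from the reactant at its lowest located minimum, by 2.3 kcal/mol.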